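`CC[S@:2](=O)[O:3][CH2:6][C:9](C)=[CH2:5]`

Look at the ring of five reacting atoms at the saddle point of this step, S2, O3, C6, C9 and C5: `CC[S@:2](=O)[O:3][CH2:6][C:9](C)=[CH2:5]>>CC[S:2](=O)([CH2:5][C:9](C)=[CH2:6])=[O:3]`. The step drawn here, read from left to right, is a [2,3] rearrangement of an allyl sulfinate to an allyl sulfone.

Now follow the ring around. C6-O3 breaks and C5-S2 forms, so the sulfur that held the allyl group through oxygen now holds it through carbon. What becomes of the other ring bonds? O3-S2 rises to a double bond, C9-C6 rises to a double bond, and C5-C9 drops to a single bond.

The saddle point and the minima on both sides were optimised at B3LYP-D3(BJ)/def2-SVP in the gas phase. Every other level you meet here is a single point on those structures. So ask yourself two things. How high is the barrier at each level? And how far does each value stand from that of the geometry's own level? Unless the sentence names something else, read every energy as electronic energy at B3LYP-D3(BJ)/def2-SVP in the gas phase and every barrier as measured from the reactant at its lowest located minimum.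

The calculation starts from a barrier of 36.8 kcal/mol above the reactant at its lowest located minimum, in electronic energy at B3LYP-D3(BJ)/def2-SVP in the gas phase. Now the single points. Take first the two levels whose names begin like the geometry's own. One of them gives a barrier of 36.4 kcal/mol above the reactant at its lowest located minimum, in electronic energy at B3LYP/6-31G(d)//B3LYP-D3(BJ)/def2-SVP in the gas phase. The other gives a barrier of 29.7 kcal/mol above the reactant at its lowest located minimum, in electronic energy at B3LYP-D3(BJ)/def2-TZVP//B3LYP-D3(BJ)/def2-SVP in the gas phase. Two further levels carry the geometry's basis set in their names. The first of this pair gives a barrier of 38.5 kcal/mol above the reactant at its lowest located minimum, in electronic energy at PBE0-D3(BJ)/def2-SVP//B3LYP-D3(BJ)/def2-SVP in the gas phase. The second gives a barrier of 43.2 kcal/mol above the reactant at its lowest located minimum, in electronic energy at ωB97X-D/def2-SVP//B3LYP-D3(BJ)/def2-SVP in the gas phase. The remaining single point gives a barrier of 39.1 kcal/mol above the reactant at its lowest located minimum, in electronic energy at M06-2X/def2-TZVP//B3LYP-D3(BJ)/def2-SVP in the gas phase.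

What about the other end of the path, the sulfone against the sulfinate? Begin again with the geometry's own level, which gives a reaction energy that comes to 1.9 kcal/mol between the reactant and the product, each at its lowest located minimum, in electronic energy at B3LYP-D3(BJ)/def2-SVP in the gas phase. Keeping the same order of levels, you next have a reaction energy that comes to 0.3 kcal/mol between the reactant and the product, each at its lowest located minimum, in electronic energy at B3LYP/6-31G(d)//B3LYP-D3(BJ)/def2-SVP in the gas phase. Then comes a reaction energy that comes to -12.4 kcal/mol between the reactant and the product, each at its lowest located minimum, in electronic energy at B3LYP-D3(BJ)/def2-TZVP//B3LYP-D3(BJ)/def2-SVP in the gas phase. The pair after that starts with a reaction energy that comes to -2.2 kcal/mol between the reactant and the product, each at its lowest located minimum, in electronic energy at PBE0-D3(BJ)/def2-SVP//B3LYP-D3(BJ)/def2-SVP in the gas phase. Its second member gives a reaction energy that comes to -0.9 kcal/mol between the reactant and the product, each at its lowest located minimum, in electronic energy at ωB97X-D/def2-SVP//B3LYP-D3(BJ)/def2-SVP in the gas phase. The list closes with a reaction energy that comes to -10.5 kcal/mol between the reactant and the product, each at its lowest located minimum, in electronic energy at M06-2X/def2-TZVP//B3LYP-D3(BJ)/def2-SVP in the gas phase.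

Back to the saddle point, then. How far does each single point stand from the geometry's own barrier? Taking the levels in the same order, set against B3LYP-D3(BJ)/def2-SVP, B3LYP/6-31G(d)//B3LYP-D3(BJ)/def2-SVP moves the barrier, counted from the reactant at its lowest located minimum, by 0.4 kcal/mol: the two values count as about the same; both barriers are in electronic energy in the gas phase. Next, set against B3LYP-D3(BJ)/def2-SVP, B3LYP-D3(BJ)/def2-TZVP//B3LYP-D3(BJ)/def2-SVP lowers the barrier, counted from the reactant at its lowest located minimum, by 7.1 kcal/mol; both barriers are in electronic energy in the gas phase. Then, set against B3LYP-D3(BJ)/def2-SVP, PBE0-D3(BJ)/def2-SVP//B3LYP-D3(BJ)/def2-SVP raises the barrier, counted from the reactant at its lowest located minimum, by 1.7 kcal/mol; both barriers are in electronic energy in the gas phase. For the fourth single point, set against B3LYP-D3(BJ)/def2-SVP, ωB97X-D/def2-SVP//B3LYP-D3(BJ)/def2-SVP raises the barrier, counted from the reactant at its lowest located minimum, by 6.4 kcal/mol; both barriers are in electronic energy in the gas phase. And for the fifth, set against B3LYP-D3(BJ)/def2-SVP, M06-2X/def2-TZVP//B3LYP-D3(BJ)/def2-SVP raises the barrier, counted from the reactant at its lowest located minimum, by 2.3 kcal/mol; both barriers are in electronic energy in the gas phase.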